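The forecaster could see the drawn structures, the bonds that change, the level and the medium. It could see no number of the calculation. The step is drawn as `[H]/N=[C:2]1\[C:1](=C)[C:7]1(C)[CH2:4]C>>C=[C:1]([CH2:4]C)[C:7](C)=[C:2]=N`. In the reactant, C2, C1 and C7 make up a three-membered ring. C2 bears the imine nitrogen, C1 bears an exocyclic methylene, and C7 bears a methyl group and an ethyl group, the latter bound through C4. In the product no ring remains. C4 is bonded to C1, which keeps its methylene, and C7 keeps its methyl group and is double-bonded to C2, which is in turn double-bonded to nitrogen. The drawing therefore demands that C2-C1 and C7-C4 break, that C4-C1 forms, and that C7-C2 rises to a double bond.

The forecaster pictured the opening of the three-membered ring coupled to a shift of the ethyl group from C7 to C1. The forecaster reasoned that opening a ring with two exocyclic double bonds would supply a large driving force. It reasoned that alkyl groups would migrate less readily than hydrogen. It expected the ethyl shift to be the harder part of the step. The forecaster concluded that the driving force would ease the barrier of the shift without removing it. The ring bond C2-C1 should be already stretched at the saddle point, and the C7-C4 bond should be only partly loosened. The forecaster argued that the driving force would pull the saddle toward the reactant side. It argued that the alkyl shift would demand considerable geometric progress, and it concluded that the transition state would be central. From this picture the forecaster inferred a length for each of the two breaking bonds and a single figure for the barrier.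

For what follows, energies are given in electronic energy at ωB97M-V/def2-TZVP//B3LYP-D3(BJ)/def2-SVP in the gas phase, unless something else is named, and a barrier is counted from the minimum at the reactant end of the path. The step as a whole comes to a -21.0 kcal/mol reaction energy in electronic energy between the minima at the two ends of the path at ωB97M-V/def2-TZVP//B3LYP-D3(BJ)/def2-SVP in the gas phase. The saddle point on this path has a single imaginary frequency of 663i cm-1. The height of that saddle is the first quantity that the forecast speaks to. Keeping the structures of the saddle point and of the minima on both sides as B3LYP-D3(BJ)/def2-SVP gave them, the barrier in electronic energy above the minimum at the reactant end of the path in the gas phase is 85.5 kcal/mol at B3LYP-D3(BJ)/def2-SVP, 84.4 kcal/mol at M06-2X/def2-TZVP and 87.2 kcal/mol at ωB97M-V/def2-TZVP. The blind forecast of 32.0 kcal/mol for the barrier in electronic energy above the minimum at the reactant end of the path at ωB97M-V/def2-TZVP//B3LYP-D3(BJ)/def2-SVP in the gas phase lies 55.2 kcal/mol under the calculated value.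

The geometry can now be taken bond by bond. For the migrating carbon, the optimised structures have C7-C4 at 1.53 Å at the reactant end of the path and C7-C4 at 2.13 Å at the transition state. The forecast of 1.95 Å for C7-C4 is 0.18 Å shorter than the calculated value. The ring bond comes next, with C2-C1 at 1.43 Å at the reactant end of the path and C2-C1 at 1.50 Å at the transition state. The forecast of 2.15 Å for C2-C1 is 0.65 Å longer than the calculated value. The bond that forms on C1 appears with C4-C1 at 1.81 Å and C4-C1 at 1.51 Å at the product end of the path.

Turning to the electronic structure, by bond order is meant the Wiberg bond order in the IAO basis, by charge the IAO charge, at B3LYP-D3(BJ)/def2-SVP. The saddle point carries C4-C1 with a bond order of 0.56 at the transition state, C7-C4 with a bond order of 0.27 and C2-C1 with a bond order of 0.89, and beside these stands C7-C2 with a bond order of 1.20. The migrating carbon has a charge of -0.22 e on C4 at the reactant end of the path and a charge of -0.13 e on C4 at the transition state. Its new partner has a charge of -0.05 e on C1 at the reactant end of the path and a charge of 0.01 e on C1 at the transition state.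

How far has each bond come on its way between the two ends? C7-C4 has made 72% of its change in bond order, C4-C1 has made 55% of its change in bond order, and C2-C1 has made 15% of its change in bond order. For the ring bond, the calculation also gives a sequence: along the path C7-C4 changes before C2-C1, and along the path C4-C1 changes before C2-C1. The motion across the saddle can be read in the same bond-by-bond way. Of the stretching of the three forming and breaking bonds in the imaginary mode, C4-C1 makes up 65%. Of the stretching of the three forming and breaking bonds in the imaginary mode, C7-C4 makes up 32%. Of the stretching of the three forming and breaking bonds in the imaginary mode, C2-C1 makes up 4%.

There remains the look of the transition state as a whole. The three forming and breaking bonds have made 48% of their change in bond order on average at the transition state, with a synchronicity of 0.66 at the transition state. The blind forecast that the transition state would be central holds: this is a central transition state.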